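`C/[C:7](N)=[C:6](/N)[NH:3][N:9]=O>>C[C:7]1(N)[C:6](N)([N:9]=O)[NH:3]1` is the case taken up here. Of the atoms of the nitrosamino group, which is most negative at the transition state of the three places along the path? As drawn, the open chain `C/[C:7](N)=[C:6](/N)[NH:3][N:9]=O` is an alkene with an amino group on each carbon, a methyl group on one and a nitrosamino group on the other; the product `C[C:7]1(N)[C:6](N)([N:9]=O)[NH:3]1` is a three-membered ring of two carbons and one nitrogen. N3-C7 and C6-N9 form, and N3-N9 breaks.

The IAO charges on the labelled atoms, at B3LYP-D3(BJ)/def2-SVP, in e, each at the reactant end of the path, at the transition state and at the product end: C7 0.13, 0.25, 0.24; C6 0.04, 0.27, 0.25; N9 0.11, -0.02, 0.04; N3 -0.20, -0.65, -0.43. For the ring nitrogen, which keeps its hydrogen throughout and sits between the alkene carbon and the nitroso nitrogen in the chain, N3 is more negative at the transition state than at either end of the path: by 0.45 e than at the reactant end, by 0.22 e than at the product end. At the alkene carbon that bears the nitrosamino group in the chain and the nitroso group in the ring, the largest shift toward positive charge among the labelled atoms on the way to the transition state is C6's: 0.23 e. Taken together, the labelled atoms bear more charge, whatever its sign, at the transition state than at either end of the path.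

Once more in the order reactant end of the path, transition state, product end, the bonds that change have these Wiberg orders (IAO basis, at B3LYP-D3(BJ)/def2-SVP): N3-C7 0.01, 0.16, 0.93; C6-N9 0.04, 0.79, 1.02; N3-N9 1.28, 0.35, 0.06; C6-C7 1.63, 0.99, 0.82. C6-N9 joins the nitroso nitrogen to the carbon that held the nitrosamino group, and in the mode that belongs to the single imaginary frequency of 419i cm-1 at the transition state, C6-N9 has the largest share of the stretching of the three forming and breaking bonds: 57%. Added up over the changing bonds that end at one atom, the Wiberg orders at the reactant end of the path, at the transition state and at the product end come to: N3 (N3-C7 and N3-N9): 1.29, 0.51, 0.99, lowest at the transition state; C6 (C6-N9 and C6-C7): 1.67, 1.78, 1.84, at the transition state neither lowest nor highest by as much as 0.10. Where a labelled atom with two or more changing bonds is more negative at the transition state than at either end of the path, the sum of these bonds' orders is lowest at the transition state, by 0.10 or more against both ends, in 95 of every 100 such atoms in the steps computed for this set as this one was, neither lowest nor highest by that much in 5, and highest in 0; N3 belongs to the 95 with the lowest sum at the transition state. For the passage of the nitroso group from nitrogen to carbon with closure of the ring, the calculation gives a barrier in electronic energy above the minimum at the reactant end of the path at ωB97M-V/def2-TZVP//B3LYP-D3(BJ)/def2-SVP in the gas phase that comes to 47.2 kcal/mol.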